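In `CC(C)(C)[C:5]#[N+:4][CH-:9][CH:7]=[C:10](C)[CH3:1]>>CC(C)(C)/[CH:5]=[N:4]/[CH:9]=[CH:7]\[C:10](C)=[CH2:1]`, a tert-butyl group sits on C5, and C10 carries two methyl groups, one of them made up of C1 and its three hydrogens, among them H1. The step drawn here, read from left to right, is a [1,6] shift of hydrogen from a methyl group, cis to the dipole on the far carbon of the vinyl group, to the nitrile carbon of a C-vinyl nitrile ylide, giving a 2-azatriene. On the reactant side, C5 bears no hydrogen and is triply bonded to N4, which carries a formal positive charge. N4 is joined to C9, a carbon with one hydrogen and a formal negative charge. C9 is singly bonded to C7, and C7, which also bears one hydrogen, is doubly bonded to C10. The new bond on the product side is H1-C5, and the bond that is gone is H1-C1: H1 passes from C1 to C5. C1-C10 rises to a double bond, with C1 as a methylene end. C7-C9 rises to a double bond, and C10-C7 drops to a single bond. The carbon-nitrogen triple bond of the reactant appears as a double bond in the product, which carries no formal charges. The product is drawn with N4 and C10 cis across C7-C9, and with the tert-butyl group and C9 trans across the carbon-nitrogen double bond. Reaction energies are differences between the reactant and the product, each at its lowest located minimum; the energies are electronic, in the gas phase; the two levels differ in how the energy is computed, not in the structures: the geometries are those of B3LYP-D3(BJ)/def2-SVP. From B3LYP-D3(BJ)/def2-SVP to ωB97M-V/def2-TZVP this step's reaction energy goes from -22.6 kcal/mol to -26.8 kcal/mol, a shift of -4.2 kcal/mol. Over 166 counted steps of this class, the shift has a median of -4.0 kcal/mol, eight of ten from -5.5 kcal/mol to -2.6 kcal/mol; this step, one of those counted, lies inside that span. With a further step of this class in hand, the estimate of the reaction energy at ωB97M-V/def2-TZVP is the value at B3LYP-D3(BJ)/def2-SVP less 4.0 kcal/mol, allowing 1.5 kcal/mol, as far as that span reaches from the median; such a margin covers the move from one level to the other and says nothing of the error left at the second. Applied to this step, the rule turns -22.6 kcal/mol into -26.6 kcal/mol (less 4.0 kcal/mol); the value computed at ωB97M-V/def2-TZVP is -26.8 kcal/mol, 0.2 kcal/mol away, inside the margin; if the 4.0 kcal/mol is left out, the gap comes to 4.2 kcal/mol.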